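`C/[CH:1]=[CH:6]/[CH:8]=[CH:5]/Cl.COC(=O)OC[CH:9]=[O:7]`

Student: When somebody quotes "the barrier" for this step, which number do they actually mean?

Tutor: Start with the ring of six atoms in which the bonds change: C5, C8, C6, C1, O7 and C9. The step is `C/[CH:1]=[CH:6]/[CH:8]=[CH:5]/Cl.COC(=O)OC[CH:9]=[O:7]>>COC(=O)OC[C@H:9]1[C@H:5](Cl)[CH:8]=[CH:6][C@H:1](C)[O:7]1`. The step drawn here, read from left to right, is a hetero-Diels-Alder reaction of a diene with a heterodienophile. Now read the structures. The four carbons C1, C6, C8 and C5 form a chain, with the methyl group on C1 and the chlorine on C5. The other partner brings C9 and O7, the carbon and oxygen of its aldehyde, and C9 also carries the methylene group that leads to the carbonate. Two bonds form: C5-C9 and C1-O7. C9-O7 drops to a single bond, C5-C8 and C6-C1 each drop to a single bond, and C8-C6 rises to a double bond. The transition state of this path is exo.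

So what is open? How high is the saddle point? From which starting point is its height counted? How does the number read at other levels on the same structures?

Before any energy, let us fix the terms: the setting, unless another is named: electronic energy, ωB97M-V/def2-TZVP//B3LYP-D3(BJ)/def2-SVP, the gas phase, with a barrier measured from the separated molecules. The calculation finds a barrier of 20.8 kcal/mol at ωB97M-V/def2-TZVP//B3LYP-D3(BJ)/def2-SVP in the gas phase, in electronic energy, above the separated molecules.

That is one correct number, and here is a second for the same saddle point. The two partners also form a complex at the reactant end of the path, and this minimum is a starting point of its own. The climb from that minimum comes out as a barrier of 24.8 kcal/mol at ωB97M-V/def2-TZVP//B3LYP-D3(BJ)/def2-SVP in the gas phase, in electronic energy, above the complex of the two partners. Counted from the complex of the two partners the barrier in electronic energy at B3LYP-D3(BJ)/def2-SVP in the gas phase is 7.5 kcal/mol higher than counted from the separated molecules. Keep basis-set superposition in mind: with a double-zeta basis, partners that sit close use each other's basis functions, so the complex and the saddle point both come out a few kcal/mol too low relative to the separated molecules.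

Now keep the structures and change the method of getting the energy. Level after level on the same structures (the saddle point and the minima on both sides, from B3LYP-D3(BJ)/def2-SVP), the barrier in electronic energy above the separated molecules in the gas phase reads 13.6 kcal/mol at B3LYP-D3(BJ)/def2-SVP, 19.8 kcal/mol at B3LYP-D3(BJ)/def2-TZVP, 16.9 kcal/mol at M06-2X/6-31G(d), 17.4 kcal/mol at PBE0-D3(BJ)/def2-TZVP and 20.8 kcal/mol at ωB97M-V/def2-TZVP. Let us take each one against the level of the geometry. From B3LYP-D3(BJ)/def2-SVP to B3LYP-D3(BJ)/def2-TZVP//B3LYP-D3(BJ)/def2-SVP the barrier, counted from the separated molecules, rises by 6.2 kcal/mol; both barriers are in electronic energy in the gas phase. Next, from B3LYP-D3(BJ)/def2-SVP to M06-2X/6-31G(d)//B3LYP-D3(BJ)/def2-SVP the barrier, counted from the separated molecules, rises by 3.3 kcal/mol; both barriers are in electronic energy in the gas phase. Then, from B3LYP-D3(BJ)/def2-SVP to PBE0-D3(BJ)/def2-TZVP//B3LYP-D3(BJ)/def2-SVP the barrier, counted from the separated molecules, rises by 3.8 kcal/mol; both barriers are in electronic energy in the gas phase.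

Finally, where does the step lead?

The path ends with a reaction energy of -24.0 kcal/mol at ωB97M-V/def2-TZVP//B3LYP-D3(BJ)/def2-SVP in the gas phase, in electronic energy, between the minima at the two ends of the path. It also has a reaction energy of -19.5 kcal/mol at B3LYP-D3(BJ)/def2-SVP in the gas phase, in electronic energy, between the minima at the two ends of the path.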